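The molecule `C[N-:6][N+:7]#[C:4]C(F)(F)F` has a methyl group on N6 and a trifluoromethyl group on C4, with N7 between N6 and C4. Its partner in the propanoyl member, `CCC(=O)[C:8](C)=[CH2:1]`, has a bare methylene end at C1, while C8 carries a methyl group and a propanoyl group. In the 1,3-dioxolan-2-yl member the partner is `C[C:8](C1OCCO1)=[CH2:1]`: the methylene end and the methyl group on C8 stay, and the ring group takes the place of the propanoyl group.

What happens to these atoms? For the propanoyl member the reaction as drawn is `C[N-:6][N+:7]#[C:4]C(F)(F)F.CCC(=O)[C:8](C)=[CH2:1]>>CCC(=O)[C@@:8]1(C)[N:6](C)[N:7]=[C:4](C(F)(F)F)[CH2:1]1`. The new bonds are C4-C1 and N6-C8, C1-C8 drops to a single bond, and C4-N7 drops from a triple to a double bond. The product ring holds five atoms: C8, N6, N7, C4 and C1. The one group that varies stands on C8, an atom that receives a new bond.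

What should a change on C8 do? The forecaster reasoned that the 1,3-dioxolan-2-yl group could not conjugate with the double bond and would leave the alkene unactivated. It reasoned that the propanoyl carbonyl would lower the alkene's empty orbital and polarise the double bond. The forecaster thought that this should strengthen the main frontier-orbital interaction with the filled orbital of the other molecule. It expected the conjugation lost at C8 to offset only part of that gain. It also expected a tetrahedral group on C8 to hamper the approach of N6 more than a planar carbonyl would. The forecaster concluded that the propanoyl member would have the lower barrier, and it guessed a value for the gap.

What follows is electronic energy at ωB97M-V/def2-TZVP on geometries from B3LYP-D3(BJ)/def2-SVP in the gas phase, with each barrier counted from the separated molecules, wherever nothing else is named. The blind forecast that the propanoyl member would have the lower barrier holds: the barrier in electronic energy above the separated molecules at ωB97M-V/def2-TZVP//B3LYP-D3(BJ)/def2-SVP in the gas phase for the 1,3-dioxolan-2-yl member, 5.3 kcal/mol, is higher than that for the propanoyl member, 1.8 kcal/mol. The barrier in electronic energy above the separated molecules at ωB97M-V/def2-TZVP//B3LYP-D3(BJ)/def2-SVP in the gas phase of the 1,3-dioxolan-2-yl member lies 3.5 kcal/mol above that of the propanoyl member. On the size of that gap, the blind forecast of 2.5 kcal/mol for the gap by which the propanoyl member would lie below the other, both barriers taken in electronic energy above the separated molecules at ωB97M-V/def2-TZVP//B3LYP-D3(BJ)/def2-SVP in the gas phase, came out 1.0 kcal/mol too small, which counts as a hit.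

What do the two transition states look like at the atom that carries the group? The bond to ask about here is the one that closes on C8. N6-C8 at the transition state of the propanoyl member, 2.59 Å, is longer than that bond at the transition state of the 1,3-dioxolan-2-yl member, 2.55 Å.

And at the methylene end? The propanoyl member shows a C4-C1 distance of 2.33 Å at the transition state of the propanoyl member. The 1,3-dioxolan-2-yl member shows a C4-C1 distance of 2.36 Å at the transition state of the 1,3-dioxolan-2-yl member.

How far have the new bonds come? By bond order is meant the Wiberg bond order in the IAO basis, at B3LYP-D3(BJ)/def2-SVP. The transition state is early in both members, and the mean share of their change in bond order that the two forming bonds have made at the transition state of the propanoyl member, 17%, and that at the transition state of the 1,3-dioxolan-2-yl member, 19%, are about the same.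

How evenly do the two new bonds change? The synchronicity at the transition state of the 1,3-dioxolan-2-yl member, 0.82, is larger than that at the transition state of the propanoyl member, 0.71.

Where does the step end? The reaction energy in electronic energy between the separate, relaxed molecules of the two sides at ωB97M-V/def2-TZVP//B3LYP-D3(BJ)/def2-SVP in the gas phase for the 1,3-dioxolan-2-yl member, -76.8 kcal/mol, is lower than that for the propanoyl member, -72.7 kcal/mol.

What do the two barriers look like with the method that supplied the geometries? The barrier in electronic energy above the separated molecules at B3LYP-D3(BJ)/def2-SVP in the gas phase for the 1,3-dioxolan-2-yl member, -0.1 kcal/mol, is higher than that for the propanoyl member, -4.1 kcal/mol.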